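`C/[CH:8]=[CH:3]/[CH:5]=[CH:4]\[C:9](Cc1ccccc1)=[C:1]=O`

Let's start with what sits where on the chain. A methyl group stands on C8, and C8 is joined by a double bond to C3. At the far end, C9 carries a benzyl group and is joined by a double bond to C1, the ketene carbon, which bears the oxygen. Between them, C5 and C4 complete a chain of six carbons: C8, C3, C5, C4, C9, C1.

Here is the step as we have it: `C/[CH:8]=[CH:3]/[CH:5]=[CH:4]\[C:9](Cc1ccccc1)=[C:1]=O>>C[C@H:8]1[CH:3]=[CH:5][CH:4]=[C:9](Cc2ccccc2)[C:1]1=O`. The step drawn here, read from left to right, is a six-electron ring closure of a dienylketene to a cyclohexa-2,4-dienone. C1-C8 forms, and a six-membered ring closes, with the methyl group on C8 and the benzyl group on C9. C4-C9 rises to a double bond, and so does C5-C3. C1-C9, C4-C5 and C3-C8 each drop to a single bond.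

The saddle point and the minima on both sides were optimised at B3LYP-D3(BJ)/def2-SVP in the gas phase, and every other level we use is a single point on those geometries. So we have two questions for the board. How high is the barrier to this closure at each level? And what does going from the geometry's own level to each of the others do to that number? Unless something else is named, an energy here is an electronic energy at B3LYP-D3(BJ)/def2-SVP in the gas phase, and a barrier is counted from the minimum at the reactant end of the path.

We take the shifts up front, and the dispersion term has its own line: at B3LYP-D3(BJ)/def2-SVP, in electronic energy, the D3(BJ) dispersion term lowers the barrier, counted from the minimum at the reactant end of the path, by 1.2 kcal/mol. Next, one basis set after another: in electronic energy in the gas phase, the change from B3LYP-D3(BJ)/def2-SVP to B3LYP-D3(BJ)/def2-TZVP//B3LYP-D3(BJ)/def2-SVP raises the barrier, counted from the minimum at the reactant end of the path, by 1.2 kcal/mol. Then one functional after another: in electronic energy in the gas phase, the change from B3LYP-D3(BJ)/def2-SVP to M06-2X/6-311+G(d,p)//B3LYP-D3(BJ)/def2-SVP raises the barrier, counted from the minimum at the reactant end of the path, by 3.6 kcal/mol.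

Now the barriers themselves, in the same order of levels. We begin from the geometry's own level, where the calculation gives a 5.4 kcal/mol barrier in electronic energy above the minimum at the reactant end of the path at B3LYP-D3(BJ)/def2-SVP in the gas phase. Beside it we write a 6.6 kcal/mol barrier in electronic energy above the minimum at the reactant end of the path at B3LYP/def2-SVP//B3LYP-D3(BJ)/def2-SVP in the gas phase. Then comes a 6.6 kcal/mol barrier in electronic energy above the minimum at the reactant end of the path at B3LYP-D3(BJ)/def2-TZVP//B3LYP-D3(BJ)/def2-SVP in the gas phase. The column ends with a 9.0 kcal/mol barrier in electronic energy above the minimum at the reactant end of the path at M06-2X/6-311+G(d,p)//B3LYP-D3(BJ)/def2-SVP in the gas phase.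

What about the other end of the path, the minimum that holds the new ring? We begin with a -31.4 kcal/mol reaction energy in electronic energy between the minima at the two ends of the path at B3LYP-D3(BJ)/def2-SVP in the gas phase. Beside it we write a -30.1 kcal/mol reaction energy in electronic energy between the minima at the two ends of the path at B3LYP/def2-SVP//B3LYP-D3(BJ)/def2-SVP in the gas phase. Then comes a -27.6 kcal/mol reaction energy in electronic energy between the minima at the two ends of the path at B3LYP-D3(BJ)/def2-TZVP//B3LYP-D3(BJ)/def2-SVP in the gas phase. The column ends with a -30.3 kcal/mol reaction energy in electronic energy between the minima at the two ends of the path at M06-2X/6-311+G(d,p)//B3LYP-D3(BJ)/def2-SVP in the gas phase.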